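Take nothing on trust, and start with what is drawn. At the reactant end of the path no bond links the two partners. One partner is `C[N+:8](=[CH2:6])[N-:3]C(=O)C(F)(F)F`: N8 carries a positive formal charge, a methyl group and a double bond to the methylene end C6, and it is joined to N3, which carries a negative formal charge and the trifluoroacetyl group. The other is `CC[C:5]#[CH:7]`, in which a triple bond joins C5, bearing the ethyl group, to C7, bearing a hydrogen. The whole change as drawn is `C[N+:8](=[CH2:6])[N-:3]C(=O)C(F)(F)F.CC[C:5]#[CH:7]>>CC[C:5]1=[CH:7][N:3](C(=O)C(F)(F)F)[N:8](C)[CH2:6]1`. The step drawn here, read from left to right, is a 1,3-dipolar cycloaddition of an azomethine imine to an alkyne.

Check the drawing atom by atom. C6-C5 forms and N3-C7 forms, so two new bonds link the partners. C6-N8 drops to a single bond. C5-C7 drops to a double bond. The drawn product holds a five-membered ring. The methyl group stays on N8, the trifluoroacetyl group on N3, and the ethyl group on C5. So far that is only bookkeeping: a drawing carries no energy, and a claim about the path needs a calculation behind it.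

Unless the sentence names something else, read every energy as electronic energy at B3LYP-D3(BJ)/def2-SVP in the gas phase and every barrier as measured from the complex of the two partners. By bond order is meant the Wiberg bond order in the IAO basis, by charge the IAO charge. Now to the atoms that matter: C6 and N3 on one side, C5 and C7 on the other. How long are C6-C5 and N3-C7 on the way up? In the calculation, 25% into the stretch of the path in which the bonds change, the electronic energy at B3LYP-D3(BJ)/def2-SVP in the gas phase stands at 9.6 kcal/mol above the complex of the two partners; C6-C5 is 2.35 Å long (bond order 0.20), N3-C7 is 2.41 Å long (0.15).

Where does the transition state lie? 35% of the stretch of the path in which the bonds change lies before the transition state. How high is it? The calculation gives a barrier that comes to 10.6 kcal/mol in electronic energy above the complex of the two partners at B3LYP-D3(BJ)/def2-SVP in the gas phase. Beside it stands a barrier that comes to 14.8 kcal/mol in electronic energy above the complex of the two partners at ωB97M-V/def2-TZVP//B3LYP-D3(BJ)/def2-SVP in the gas phase. How far have the two forming bonds come at that saddle point, going by bond order? At the transition state the two forming bonds stand, on average, at 27% of their change in bond order; under 40% counts as early and over 60% as late, so it is early; the per cent of the stretch measures something else, the place on the way. Along the path the bonds change in one stage.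

Past the saddle point, what lengths do C6-C5 and N3-C7 reach? Along the computed path, 98% into the stretch of the path in which the bonds change, the electronic energy at B3LYP-D3(BJ)/def2-SVP in the gas phase stands at 36.8 kcal/mol below the complex of the two partners; C6-C5 is 1.53 Å long (bond order 0.97), N3-C7 is 1.54 Å long (0.97). The path goes on beyond the point at 98% of that stretch: the energy there is still 20.9 kcal/mol above the minimum at the product end of the path. The step's balance is a reaction energy of -57.7 kcal/mol in electronic energy between the minima at the two ends of the path at B3LYP-D3(BJ)/def2-SVP in the gas phase.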